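What could the forecaster see? Structures, and nothing that had been computed. The reaction as drawn is `C1CN(Cc2[c:6]([O-:2])c(/C(=N/NC(=O)c3ccncc3)C)ccc2)CCN1C.c1cc([CH2:8][Br:1])ccc1F>>[O:2]([c:6]1c(CN2CCN(CC2)C)cccc1/C(=N/NC(c1ccncc1)=O)C)[CH2:8]c1ccc(F)cc1.[Br-:1]`. In the substrate, O2 carries the negative charge and is bonded to the ring carbon C6. In the fluorobenzyl bromide, C8 is the methylene carbon and is bonded to Br1. In the product, O2 is bonded to both C6 and C8, and bromide stands apart as an anion. Two bonds are at stake: O2-C8 forms and C8-Br1 breaks. The drawing shows a halide displacement at carbon by an aryloxide.

What the drawing cannot show is an energy, or any distance at the transition state. So what has to be known to judge this step? A height and two lengths, and the forecaster had to reach all three by reasoning alone.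

The forecaster reasoned that the benzylic carbon would be a good electrophile and that bromide would be a good leaving group. It reasoned that the phenoxide charge would spread into the ring and the conjugated hydrazone, which would make the oxygen less reactive than an alkoxide. Substituents on both ortho positions should leave the approach to oxygen less open. The forecaster concluded that these effects would lift the barrier above that of a simple alkoxide. It reasoned that a strongly exothermic step with a good leaving group would give a reactant-like to moderately central transition state. The carbon-bromine bond should be stretched, and the forming carbon-oxygen bond should remain long.

Now the test of each claim, and the height comes first. Structures and energies are those of a neural network potential named OrbMol v2. Gas-phase electronic energy is meant, counted from the partners' complex, unless said otherwise. The calculation finds for this step a barrier of 11.1 kcal/mol. The blind forecast of 13.0 kcal/mol for the barrier lies 1.9 kcal/mol over the calculated value. The path started from one initial conformer.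

How much of each bond is present at the saddle point? Wiberg bond orders and charges were computed with GFN2-xTB. The transition state shows a bond order of 0.26 for O2-C8 at the saddle and a bond order of 0.51 for C8-Br1, beside a bond order of 1.33 for C6-O2.

That leaves the distances, and each needs a reference beside it. The forming bond shows O2-C8 of length 1.45 Å at the path's end and an O2-C8 distance of 2.12 Å in the transition structure. The forecast of 2.03 Å for O2-C8 is 0.09 Å shorter than the calculated value. The breaking bond shows C8-Br1 measuring 1.97 Å at the start of the path and a C8-Br1 distance of 2.41 Å at the transition state. The forecast of 2.32 Å for C8-Br1 is 0.09 Å shorter than the calculated value. The potential imitates ωB97M-V/def2-TZVPD.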